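`C/[N:8]=[C:1](/C)[C:6](N)=[C:7](N)N`

Look at what sits on the atoms that will react. N8 carries a methyl group and is doubly bonded to C1. C1 carries a second methyl group and is joined to C6. C6 bears one amino group and is doubly bonded to C7, and C7 bears two amino groups. So the chain runs N8, C1, C6, C7, and you can read it along its length as double bond, single bond, double bond. Here is the reaction as drawn: `C/[N:8]=[C:1](/C)[C:6](N)=[C:7](N)N>>C[N:8]1[C:7](N)(N)[C:6](N)=[C:1]1C`.

What must change? The two ends of the chain meet: the C7-N8 bond forms, and a four-membered ring closes. No bond breaks. C6-C7 drops to a single bond, C1-N8 drops to a single bond, and C6-C1 rises to a double bond. Every methyl and amino group stays on the atom that carries it in the drawing. In the product C7 is therefore bonded to three nitrogen atoms, and N8 to three carbon atoms.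

What would you make of this before any calculation? The forecaster reasoned that no proton would move and no group would leave. It concluded that the path should run in one concerted stage, with no intermediate. It pictured the new bond appearing as the double bonds shift along the chain. The forecaster judged that closing a four-membered ring should be uphill in energy. An uphill closure should place the transition state late, with the ring largely formed. The forecaster reasoned that the two ends would have to twist strongly to overlap. It expected a demanding climb for that reason.

Now walk along the path. Two conventions come in here. Barriers are counted from the minimum at the reactant end of the path; unless something else is named they are given in electronic energy, in the gas phase, at B3LYP-D3(BJ)/def2-SVP. Bond orders are Wiberg bond orders in the IAO basis and charges are IAO charges.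

Which distance do you watch? Watch C7-N8, the bond that exists in the product alone. At 3% of the stretch of the path in which the bonds change the electronic energy at B3LYP-D3(BJ)/def2-SVP in the gas phase is 31.2 kcal/mol above the minimum at the reactant end of the path, with C7-N8 at 2.74 Å (bond order 0.09).

How high is the top of the path? The calculation finds a barrier of 44.7 kcal/mol in electronic energy above the minimum at the reactant end of the path at B3LYP-D3(BJ)/def2-SVP in the gas phase. Beside it stands a barrier of 47.0 kcal/mol in electronic energy above the minimum at the reactant end of the path at ωB97M-V/def2-TZVP//B3LYP-D3(BJ)/def2-SVP in the gas phase. On that height, the blind forecast of 35.0 kcal/mol for the barrier in electronic energy above the minimum at the reactant end of the path at B3LYP-D3(BJ)/def2-SVP in the gas phase came out 9.7 kcal/mol too low.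

Where on the path does the top lie? The transition state lies at 41% of the stretch of the path in which the bonds change. The blind forecast that the transition state would be late does not hold: judged by how far the bond changes have come, the transition state is early.

Now watch the new bond on its way. C7-N8 reaches half of its change at 54% of the stretch of the path in which the bonds change. And how do the bond changes run along the path? The blind forecast that the path would run in one stage holds: along the path the bonds change in one stage.

Take one more look at C7 and N8, at the close of the stretch. At 100% of the stretch of the path in which the bonds change the electronic energy at B3LYP-D3(BJ)/def2-SVP in the gas phase is 26.6 kcal/mol above the minimum at the reactant end of the path, with C7-N8 at 1.58 Å (bond order 0.85). The point at 100% of that stretch is not the path's end: its energy stands 6.2 kcal/mol above the minimum at the product end of the path. The step as a whole has a reaction energy in electronic energy between the minima at the two ends of the path at B3LYP-D3(BJ)/def2-SVP in the gas phase that comes to 20.4 kcal/mol.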